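What sits on the reacting atoms? In `Br[c:6]1o[cH:4][cH:2][cH:7]1` the five-membered ring holds one oxygen and four carbons. C6 carries the bromine and is bonded to the ring oxygen; C4, on the other side of that oxygen, carries a hydrogen, and so do C2 and C7 between them. The partner `C[N:5]=[O:1]` has a methyl group on N5 and nothing on O1.

Which bonds must change to reach `C[N:5]1[C@:6]2(Br)O[C@@H:4]([CH:2]=[CH:7]2)[O:1]1`? C6-N5 forms and C4-O1 forms. C6-C7 drops to a single bond, C2-C4 drops to a single bond, and C7-C2 rises to a double bond. N5-O1 drops to a single bond. The reacting atoms form a ring of six atoms at the transition state, and its shape is exo. In the product the ring oxygen bridges C4 and C6.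

How high would one put the barrier from the structures alone? The forecaster reasoned that the nitroso partner has a weak pi bond and low-lying empty orbitals and should react more readily than an ordinary alkene. It reasoned that the furan ring would pay for giving up its cyclic stabilisation on the way to the saddle point, and that the bromine would dampen the diene somewhat. The forecaster concluded that the barrier should lie below that of a carbon dienophile with furan and above that of an ordinary diene.

And the reaction energy? The forecaster argued that two pi bonds, one of them weak, would be traded for two strong single bonds. It expected the loss of the ring's stabilisation and the tight bicyclic product to take back part of that, leaving a release of energy.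

A convention is needed at this point: energies are given in electronic energy at ωB97M-V/def2-TZVP//B3LYP-D3(BJ)/def2-SVP in the gas phase, unless something else is named, and a barrier is counted from the separated molecules. For the climb to the saddle point the calculation gives a 23.4 kcal/mol barrier in electronic energy above the separated molecules at ωB97M-V/def2-TZVP//B3LYP-D3(BJ)/def2-SVP in the gas phase. The blind forecast of 16.0 kcal/mol for the barrier in electronic energy above the separated molecules at ωB97M-V/def2-TZVP//B3LYP-D3(BJ)/def2-SVP in the gas phase was 7.4 kcal/mol too low. For the product side it finds a reaction energy of -6.6 kcal/mol in electronic energy between the separate, relaxed molecules of the two sides at ωB97M-V/def2-TZVP//B3LYP-D3(BJ)/def2-SVP in the gas phase. On this second quantity, the blind forecast of -12.0 kcal/mol for the reaction energy in electronic energy between the separate, relaxed molecules of the two sides at ωB97M-V/def2-TZVP//B3LYP-D3(BJ)/def2-SVP in the gas phase was 5.4 kcal/mol too low.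

What do other levels make of the same saddle point? On the geometries optimised at B3LYP-D3(BJ)/def2-SVP, the saddle point's and those of the minima on both sides, the barrier in electronic energy above the separated molecules in the gas phase comes to 17.0 kcal/mol at B3LYP-D3(BJ)/def2-SVP, 21.2 kcal/mol at B3LYP-D3(BJ)/def2-TZVP, 24.6 kcal/mol at M06-2X/def2-TZVP, 14.7 kcal/mol at PBE0-D3(BJ)/def2-SVP and 23.4 kcal/mol at ωB97M-V/def2-TZVP. Each can be held against the geometry's own level. Set against B3LYP-D3(BJ)/def2-SVP, B3LYP-D3(BJ)/def2-TZVP//B3LYP-D3(BJ)/def2-SVP raises the barrier, counted from the separated molecules, by 4.2 kcal/mol, both in electronic energy in the gas phase. Set against B3LYP-D3(BJ)/def2-SVP, M06-2X/def2-TZVP//B3LYP-D3(BJ)/def2-SVP raises the barrier, counted from the separated molecules, by 7.6 kcal/mol, both in electronic energy in the gas phase. Set against B3LYP-D3(BJ)/def2-SVP, PBE0-D3(BJ)/def2-SVP//B3LYP-D3(BJ)/def2-SVP lowers the barrier, counted from the separated molecules, by 2.3 kcal/mol, both in electronic energy in the gas phase.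

What does a surrounding medium do? Going from the gas phase to a conductor-like polarizable continuum model of toluene at B3LYP-D3(BJ)/def2-SVP, in electronic energy, moves the barrier, counted from the separated molecules, by 0.0 kcal/mol, which counts as about the same. Going from the gas phase to the SMD (solvation model based on density) continuum model of toluene at B3LYP-D3(BJ)/def2-SVP, in electronic energy, moves the barrier, counted from the separated molecules, by 0.1 kcal/mol, which counts as about the same. Going from the gas phase to a conductor-like polarizable continuum model of acetonitrile at B3LYP-D3(BJ)/def2-SVP, in electronic energy, moves the barrier, counted from the separated molecules, by 0.0 kcal/mol, which counts as about the same. Going from the gas phase to the SMD (solvation model based on density) continuum model of acetonitrile at B3LYP-D3(BJ)/def2-SVP, in electronic energy, moves the barrier, counted from the separated molecules, by 0.4 kcal/mol, which counts as about the same.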